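`C[C:8]1=[C:6](O)[CH:2](C)[CH2:3]1`

The bonds to look at are C2-C3, C2-C6, C6-C8 and C3-C8, all among four carbon atoms of this reaction: `C[C:8]1=[C:6](O)[CH:2](C)[CH2:3]1>>C[C:8](/[C:6](O)=[CH:2]/C)=[CH2:3]`. This step is classed by the bonds that change in it: a carbon-carbon bond breaks, two carbon-carbon single bonds become double bonds and a carbon-carbon double bond becomes a single bond; the other members are steps that start from one molecule, taken from a public data set and computed anew, that share this pattern. Of a structure only the changing bonds, and which of them have an atom in common, decide on membership; 10 non-hydrogen atoms is the largest member's size.

The starting molecule is a cyclobutene, a ring of four carbons running C8, C6, C2, C3, with its one double bond between C8 and C6. C8 carries a methyl group. C6 carries a hydroxyl group, and the starting molecule is an enol. C2 is a saturated ring carbon with a methyl group and one hydrogen, and C3 is a methylene bonded to C2 and C8.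

C2-C3 breaks, and the ring opens at that bond. C2-C6 rises to a double bond, C6-C8 drops to a single bond and C3-C8 rises to a double bond. The product is an open-chain diene, its two double bonds joined through C6-C8. C3 is now a methylene end bonded to C8 alone. C6 now holds its hydroxyl group on a double-bonded carbon, and across C2-C6 the methyl group on C2 is drawn trans to C8.

Both barriers count from the minimum at the reactant end of the path, at B3LYP-D3(BJ)/def2-SVP in the gas phase, with geometries and harmonic frequencies of that level; in this class one molecule passes through the saddle point. To the electronic barrier is added the change in zero-point energy, the energy that a molecule's vibrations keep even at absolute zero. -1.9 kcal/mol: that is the correction of this step, whose barrier is 34.5 kcal/mol in electronic energy and 32.6 kcal/mol with zero-point energy. -1.6 kcal/mol is the median correction over 35 of the class's steps, and -2.1 kcal/mol to -1.2 kcal/mol holds four in five of them; the step told here lies inside that range. On a further step of the class take 1.6 kcal/mol off the electronic barrier and keep a margin of 0.5 kcal/mol: that held in at least four of five counted steps. The rule's answer for this step is 32.9 kcal/mol, the calculated barrier 32.6 kcal/mol; they part by 0.3 kcal/mol: inside the margin.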